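`C[C:6](=O)[O:9]/[CH:4]=[C:2](/Oc1ccccc1)[C:3](C)=[O:7]`

O7-C6 has to be made and O9-C6 has to be broken in the reaction `C[C:6](=O)[O:9]/[CH:4]=[C:2](/Oc1ccccc1)[C:3](C)=[O:7]>>C[C:6](=O)[O:7]/[C:3](C)=[C:2](/Oc1ccccc1)[CH:4]=[O:9]`. The step drawn here, read from left to right, is a 1,5-shift of an acyl group between the two oxygens of an enol ester of a 1,3-dicarbonyl compound.

What is the reactant? It is `C[C:6](=O)[O:9]/[CH:4]=[C:2](/Oc1ccccc1)[C:3](C)=[O:7]`, built on a chain of three carbons, C4, C2 and C3, with a double bond between C4 and C2. C4 bears one hydrogen and O9. O9 carries the acetyl group, whose carbonyl carbon is C6. C2 bears a phenoxy group through its oxygen. C3 bears a methyl group and is doubly bonded to O7, the oxygen of a ketone.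

Where do the two oxygens stand in the drawing? O9 and the phenoxy group lie on opposite sides of the double bond between C4 and C2, and O9 and C3 share one side. O9 and O7 are linked through C4, C2 and C3.

What stays as it is at the migrating group? C6 keeps its methyl group and its own carbonyl oxygen, which bears no label, in both structures. The phenoxy group stays on C2.

What is new in the product `C[C:6](=O)[O:7]/[C:3](C)=[C:2](\[CH:4]=[O:9])Oc1ccccc1`? O7-C6 is the new bond, and the acetyl group now stands on O7. C4-O9 rises to a double bond, and C2-C4 drops to a single bond. C4 now bears its hydrogen and O9 as an aldehyde carbon. C3-C2 rises to a double bond, and O7-C3 drops to a single bond. C3 now bears O7 and its methyl group as the ester end of the new enol ester. O7 and the phenoxy group lie on opposite sides of that double bond.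

Counted from the reactant at its lowest located minimum: electronic energies, gas phase, geometries from B3LYP-D3(BJ)/def2-SVP throughout. 14.4 kcal/mol at B3LYP/def2-SVP, 14.6 kcal/mol at B3LYP-D3(BJ)/def2-SVP: this step's barrier moves by +0.2 kcal/mol between the two. The class's own record, 160 steps computed alike: a median move of -0.1 kcal/mol, eight of ten from -1.7 kcal/mol to +0.3 kcal/mol: this step lies inside that span. The class's median move, -0.1 kcal/mol, is small: what counts on a next step of this class computed alike is the allowance: the barrier at B3LYP/def2-SVP with the median added came within 1.6 kcal/mol of the barrier at B3LYP-D3(BJ)/def2-SVP in eight of ten or more of these steps. Held against this step: the sum, 14.3 kcal/mol, lies 0.3 kcal/mol from the barrier at B3LYP-D3(BJ)/def2-SVP, 14.6 kcal/mol: inside the allowance.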